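Look at what surrounds the bonds that matter in `CS[C@H]1[C@H](C)[C@@H:7]2[CH:2]=[CH:3][C@H:1]1[C:9](=O)[O:6]2`. C1 and C7 are the two bridgehead carbons. One bridge between them is the ester link: C9 with its carbonyl oxygen, then O6. A second bridge is C2 and C3, joined by a double bond. The third bridge carries the substituents: the ring carbon next to C1 bears a methylthio group, and the ring carbon next to C7 bears a methyl group.

The step as drawn is `CS[C@H]1[C@H](C)[C@@H:7]2[CH:2]=[CH:3][C@H:1]1[C:9](=O)[O:6]2>>O=[C:9]=[O:6].CS[C@H]1[C@H](C)[CH:7]=[CH:2][CH:3]=[CH:1]1`. As drawn, from left to right, this step is a retro-Diels-Alder loss of carbon dioxide from the bicyclic adduct of a 2-pyrone and an alkene.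

C1-C9 breaks and C7-O6 breaks, and C9 and O6 leave as carbon dioxide, where O6-C9 rises to a double bond. What remains is a six-membered ring with two double bonds, the methylthio and methyl groups still on neighbouring carbons. In that ring C1-C3 rises to a double bond, C2-C7 rises to a double bond and C3-C2 drops to a single bond.

For a chemist planning to lose carbon dioxide this way, the questions are plain. How high is the barrier? Does the step pay for itself in energy? And how much do those numbers differ from one level to another?

The saddle point and the minima on both sides were optimised at B3LYP-D3(BJ)/def2-SVP; the other two levels are single points on those geometries. Barriers are counted from the reactant at its lowest located minimum; unless something else is named they are given in electronic energy, in the gas phase, at B3LYP-D3(BJ)/def2-SVP. The calculation gives a 32.2 kcal/mol barrier above the reactant at its lowest located minimum, in electronic energy at B3LYP-D3(BJ)/def2-SVP in the gas phase. For the whole step there is a -4.9 kcal/mol reaction energy between the separate, relaxed molecules of the two sides, in electronic energy at B3LYP-D3(BJ)/def2-SVP in the gas phase.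

Next comes the first set of single points. The reactant now faces a 41.6 kcal/mol barrier above the reactant at its lowest located minimum, in electronic energy at M06-2X/6-31G(d)//B3LYP-D3(BJ)/def2-SVP in the gas phase. The whole step carries a 1.6 kcal/mol reaction energy between the separate, relaxed molecules of the two sides, in electronic energy at M06-2X/6-31G(d)//B3LYP-D3(BJ)/def2-SVP in the gas phase. Set against the geometry's own level, from B3LYP-D3(BJ)/def2-SVP to M06-2X/6-31G(d)//B3LYP-D3(BJ)/def2-SVP the barrier, counted from the reactant at its lowest located minimum, rises by 9.4 kcal/mol; both barriers are in electronic energy in the gas phase.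

Then comes the second set of single points. With them the reactant faces a 37.0 kcal/mol barrier above the reactant at its lowest located minimum, in electronic energy at ωB97X-D/6-311+G(d,p)//B3LYP-D3(BJ)/def2-SVP in the gas phase. The whole step now comes with a -6.4 kcal/mol reaction energy between the separate, relaxed molecules of the two sides, in electronic energy at ωB97X-D/6-311+G(d,p)//B3LYP-D3(BJ)/def2-SVP in the gas phase. Set against the geometry's own level once more, from B3LYP-D3(BJ)/def2-SVP to ωB97X-D/6-311+G(d,p)//B3LYP-D3(BJ)/def2-SVP the barrier, counted from the reactant at its lowest located minimum, rises by 4.8 kcal/mol; both barriers are in electronic energy in the gas phase.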